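I begin with the drawn structures: `[nH]1c(c2c(n([C@H]3[C@](C)(O)[C@H:7](O)[C@@H](CO)O3)cn2)c(N)n1)=O.c1ccc2c(C([N:5](C2=O)[O:8])=O)c1>>C(O)[C@@H]1[C:7]([C@@](O)([C@@H](O1)n1c2c(nc1)c(=O)[nH]nc2N)C)O.[N:5]1([OH:8])C(=O)c2c(cccc2)C1=O`. The substrate stands on the left, with a sugar ring of five atoms, one of them oxygen. A fused bicyclic base sits on one ring carbon. C7 is another ring carbon. It carries a hydroxyl group and H7. Its neighbour in the ring carries a methyl group and a hydroxyl group. The partner is the phthalimide oxyl, with O8 on N5. On the right, the former H7 sits on O8, and C7 has lost it. So C7-H7 breaks and H7-O8 forms. As drawn, the step is a hydrogen atom transfer to the phthalimide N-oxyl radical.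

The forecaster had the drawings, the changing bonds, the method and what was asked, but no number. I take its reasoning now. The forecaster reasoned that the hydroxyl oxygen on C7 would stabilise the developing carbon radical through its lone pair. That should weaken C7-H7 to somewhat below a plain secondary alkane position. The forecaster thought the neighbouring groups would change little. The forecaster judged that the new oxygen-hydrogen bond would be relatively weak, with a stabilised oxyl radical and an electron-poor imide. The forecaster reasoned that lost stretching zero-point energy would lower the electronic barrier. The forecaster expected the tightening of the two partners at the transition state to return a little as free energy. The forecaster pictured the transferring hydrogen between C7 and O8. The forecaster expected C7-H7 to be stretched more than H7-O8, given the usual shorter length of an oxygen-hydrogen bond.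

Now I need energies. Numbers mean gas-phase free energy (298 K, 1 atm, Grimme's treatment of low modes), counted from the complex of the two partners. The energies and geometries are those of OrbMol v2 (a neural network potential). The potential approximates ωB97M-V with def2-TZVPD. Each electronic energy includes a correction from a small network trained on similar steps at the potential's target DFT level. I commit to the balance of the step: a reaction energy of 8.6 kcal/mol from one end of the path to the other, the products staying together as one complex. For the climb, the computation returns an activation barrier of 19.6 kcal/mol. The blind guess of 15.0 kcal/mol for the barrier ended up 4.6 kcal/mol too low. Just one starting arrangement and conformer of the partners was followed.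

Geometry is next. I look at the bond beside the oxyl oxygen. The computed structures give N5-O8 of length 1.25 Å at the reactant end, N5-O8 at 1.32 Å in the transition structure and N5-O8 at 1.36 Å at the path's product end.

Now the breaking bond. I read C7-H7 at 1.09 Å at the path's reactant end and C7-H7 at 1.33 Å at the transition state. The guess of 1.31 Å for C7-H7 ended up 0.02 Å too short.

Now the forming bond. The optimised structures have H7-O8 measuring 0.98 Å at the path's product end and H7-O8 at 1.24 Å in the transition structure. The forecast of 1.22 Å for H7-O8 came out 0.02 Å too short. A hydrogen bond that is not drawn joins H7 to a hydroxyl oxygen (one bond from C7) at the saddle point and at the end. A hydrogen bond that is not drawn joins a hydroxyl hydrogen that stays on its atom to a carbonyl oxygen (two bonds from N5) at all three points. The thermal terms come from the uncorrected potential.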